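Which bonds have to be made and which have to be broken on going across `Brc1ccc([C:5](=[S:4])[O:2][c:9]2ccccc2)cc1>>Brc1ccc([C:5]([S:4][c:9]2ccccc2)=[O:2])cc1`?

C9-S4 has to be made and C9-O2 has to be broken. The step drawn here, read from left to right, is a 1,3 shift of an aryl group from oxygen to sulfur in O-aryl thiono compounds.

The molecule on the left is a thionoester with no formal charge on any atom. Its centre is C5, which has three partners: S4 through a double bond, O2 through a single bond, and a carbon of a benzene ring that bears a bromine atom at the para position. O2 stands between C5 and C9, each joined to it by a single bond. S4 is a terminal atom, with C5 as its one neighbour. C9 is a ring carbon of a phenyl group; it is bonded to two further ring carbons and bears no hydrogen, and its one bond outside the ring is the bond to O2.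

The molecule on the right is a thioester, an isomer of the one on the left. Here S4 stands between C5 and C9, and O2 is the terminal atom, with C5 as its one neighbour. C9-S4 is the new bond on this side, a single bond from the phenyl ring to sulfur, and C9-O2 is gone. O2-C5 rises to a double bond, and C5-S4 drops to a single bond. C5 is a carbonyl carbon on this side, and its three partners are O2, S4 and the bromine-bearing ring.

The two levels differ in how the energy is computed, not in the structures: the geometries are those of B3LYP-D3(BJ)/def2-SVP; the comparison is of electronic energies in the gas phase; reaction energies are differences between the reactant and the product, each at its lowest located minimum. From B3LYP-D3(BJ)/def2-SVP to B3LYP-D3(BJ)/def2-TZVP this step's reaction energy goes from -9.0 kcal/mol to -11.7 kcal/mol; the shift is -2.7 kcal/mol. In this class, with 253 steps counted, the median shift is -2.4 kcal/mol, with eight of ten between -2.9 kcal/mol and -2.2 kcal/mol; among those counted, this step lies inside that span. As to a further step of the class, the class's rule gives that step's reaction energy at B3LYP-D3(BJ)/def2-TZVP as the one at B3LYP-D3(BJ)/def2-SVP less 2.4 kcal/mol; 0.5 kcal/mol is the margin (how far that span reaches from its median); that margin is on the change of level alone. This step by the rule: -9.0 kcal/mol less 2.4 kcal/mol comes to -11.4 kcal/mol; the calculation at B3LYP-D3(BJ)/def2-TZVP has -11.7 kcal/mol, a gap of 0.3 kcal/mol, inside the margin; if the 2.4 kcal/mol is left out, the gap comes to 2.7 kcal/mol.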